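The bonds to be made and broken are read from the reaction as drawn: `C[CH3:1].C[C:7](C)(C)[N:5]=O>>C[CH:7](C)C.C[CH2:1][N:5]=O`. A carbon-hydrogen bond forms, a carbon-nitrogen bond forms, a carbon-hydrogen bond breaks and a carbon-nitrogen bond breaks: this step and the other members of its class, steps that start from two molecules, taken from a public data set and computed anew, share this pattern of bonds. Of a structure only the changing bonds, and which of them have an atom in common, decide on membership; 9 non-hydrogen atoms is the largest member's size.

C1-H1 breaks and C7-N5 breaks, while C7-H1 forms and N5-C1 forms. One molecule is ethane, two methyl groups joined by a carbon-carbon bond. C1 is one of its two carbon atoms, and it carries H1, two further hydrogens and the other methyl group. The second molecule is a tertiary nitroso compound. Its C7 carries three methyl groups and, as its fourth substituent, N5. N5 is the nitrogen of a nitroso group: a double bond joins it to oxygen, and it bears no hydrogen. C1 and C7 are both saturated carbon atoms with four single bonds each. Neither molecule carries a formal charge, and neither contains a ring as drawn. At the saddle point C1, H1, C7 and N5 make up a ring of four atoms. The products are isobutane, in which C7 now bears the former H1 in place of N5, and nitrosoethane, in which C1 now bears N5 in place of H1.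

One level throughout, B3LYP-D3(BJ)/def2-SVP, geometries and harmonic frequencies included; 298.15 K, ideal gases at 1 atm each; in this class two molecules meet at the saddle point; each barrier is taken from the separated molecules. To reach a free energy of activation the electronic barrier is corrected for zero-point energy, for thermal enthalpy and, through minus the temperature times its change, for entropy. This step's barrier: 67.9 kcal/mol in electronic energy, 74.5 kcal/mol in free energy; the correction is +6.6 kcal/mol. Two molecules become one unit at the saddle point, so free motion turns into vibration: the entropy term alone comes to +10.0 kcal/mol. In the 60 steps counted for this class the median correction is +11.3 kcal/mol, four in five from +8.1 kcal/mol to +12.3 kcal/mol; this step's correction lies under that range. The rule to carry over: electronic barrier plus 11.3 kcal/mol gives the barrier in free energy, within 3.2 kcal/mol for at least four in five counted steps. 67.9 kcal/mol plus 11.3 kcal/mol makes 79.2 kcal/mol; computed: 74.5 kcal/mol; the gap, 4.7 kcal/mol, lies outside the margin. B3LYP-D3(BJ)/def2-SVP puts this step's electronic barrier too low: on the same geometries ωB97M-V/def2-TZVP gives 81.3 kcal/mol.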